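`C[C:3](=[CH2:9])/[CH:2]=[CH:7]/Cl.CN(C)C(=O)[C:8]#[CH:1]`

I begin with the ring of reacting atoms at the saddle point: six atoms, C9, C3, C2, C7, C8 and C1. I write the step down to see where they come from: `C[C:3](=[CH2:9])/[CH:2]=[CH:7]/Cl.CN(C)C(=O)[C:8]#[CH:1]>>CN(C)C(=O)[C:8]1=[CH:1][CH2:9][C:3](C)=[CH:2][C@@H:7]1Cl`. Four of them, C9 to C7, form the chain of `[CH2:9]=[C:3](C)/[CH:2]=[CH:7]/Cl`. C3 carries the methyl group and C7 carries the chlorine. The other two are the alkyne carbons of `[CH:1]#[C:8]C(=O)N(C)C`, and C8 carries the dimethylamide group.

Now I walk around the ring. C9-C1 forms. C7-C8 forms. Those are the two new bonds. C3-C2 rises to a double bond. C9-C3 drops to a single bond, and so does C2-C7. C1-C8 is drawn triple on the left and double on the right. The product is a six-membered carbocycle. That settles the drawing.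

As drawn, from left to right, this step is a Diels-Alder reaction with an alkyne as the dienophile. Turning an acyl group about its bond to the alkyne carbon can give more than one saddle point, and only one of them is given here, so its barrier is not shown to be the lowest; a check of eight reactions of amide, aldehyde, trifluoromethyl ketone and diester alkynes (b3lyp-d3bj with def2-svp, up to five starts each) found two to four, the two lowest about the same in height on six, close on two.

Next, the structures. The saddle point and the minima on both sides were optimised at B3LYP-D3(BJ)/def2-SVP. Every other level here is a single point on those structures. I have three open questions. How high is the barrier at the level of the optimisation? How far does the number differ at each other level? And what becomes of the reaction energy?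

From here on, unless the sentence names something else, read every energy as electronic energy at B3LYP-D3(BJ)/def2-SVP in the gas phase and every barrier as measured from the separated molecules. I take the home value now: the calculation gives a 10.9 kcal/mol barrier above the separated molecules, in electronic energy at B3LYP-D3(BJ)/def2-SVP in the gas phase. Between the two sides it finds a reaction energy that comes to -70.5 kcal/mol between the separate, relaxed molecules of the two sides, in electronic energy at B3LYP-D3(BJ)/def2-SVP in the gas phase.

I go to the next basis set and keep the dispersion term. This single point yields an 11.2 kcal/mol barrier above the separated molecules, in electronic energy at B3LYP-D3(BJ)/6-31G(d)//B3LYP-D3(BJ)/def2-SVP in the gas phase. For the two sides I note a reaction energy that comes to -70.6 kcal/mol between the separate, relaxed molecules of the two sides, in electronic energy at B3LYP-D3(BJ)/6-31G(d)//B3LYP-D3(BJ)/def2-SVP in the gas phase. With B3LYP-D3(BJ)/def2-SVP as the reference, B3LYP-D3(BJ)/6-31G(d)//B3LYP-D3(BJ)/def2-SVP moves the barrier, counted from the separated molecules, by no more than 0.3 kcal/mol, in electronic energy in the gas phase: the two values count as about the same.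

Next come B3LYP/def2-SVP and B3LYP/6-31G(d), one basis set after the other. The former comes to a 21.7 kcal/mol barrier above the separated molecules, in electronic energy at B3LYP/def2-SVP//B3LYP-D3(BJ)/def2-SVP in the gas phase. Its value for the two sides is a reaction energy that comes to -61.4 kcal/mol between the separate, relaxed molecules of the two sides, in electronic energy at B3LYP/def2-SVP//B3LYP-D3(BJ)/def2-SVP in the gas phase. What does the dispersion term do to the barrier? At B3LYP-D3(BJ)/def2-SVP, in electronic energy, the D3(BJ) dispersion term lowers the barrier, counted from the separated molecules, by 10.8 kcal/mol.

Now the other basis set. Here I read a 22.0 kcal/mol barrier above the separated molecules, in electronic energy at B3LYP/6-31G(d)//B3LYP-D3(BJ)/def2-SVP in the gas phase. The two sides stand at a reaction energy that comes to -61.5 kcal/mol between the separate, relaxed molecules of the two sides, in electronic energy at B3LYP/6-31G(d)//B3LYP-D3(BJ)/def2-SVP in the gas phase. With B3LYP-D3(BJ)/def2-SVP as the reference, B3LYP/6-31G(d)//B3LYP-D3(BJ)/def2-SVP gives a barrier, counted from the separated molecules, that is 11.1 kcal/mol higher, in electronic energy in the gas phase.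

One level remains, ωB97X-D/6-311+G(d,p), with its own functional and its own basis set. The single point there comes out as an 18.3 kcal/mol barrier above the separated molecules, in electronic energy at ωB97X-D/6-311+G(d,p)//B3LYP-D3(BJ)/def2-SVP in the gas phase. For the two sides I write down a reaction energy that comes to -69.4 kcal/mol between the separate, relaxed molecules of the two sides, in electronic energy at ωB97X-D/6-311+G(d,p)//B3LYP-D3(BJ)/def2-SVP in the gas phase. With B3LYP-D3(BJ)/def2-SVP as the reference, ωB97X-D/6-311+G(d,p)//B3LYP-D3(BJ)/def2-SVP gives a barrier, counted from the separated molecules, that is 7.4 kcal/mol higher, in electronic energy in the gas phase.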